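How close must the carbonyl oxygen come to the carbon at the far end of the chain before the molecule is over its saddle point? The step as drawn is `CO[C:6](=[O:9])[N-:1][N+:3]#[C:8]C1CC1>>CO[c:6]1[o:9][c:8](C2CC2)[n:3][n:1]1`. The step drawn here, read from left to right, is a ring closure of an N-acyl nitrile imine to a 1,3,4-oxadiazole. The ring closes through the carbonyl oxygen of the alkoxycarbonyl group on nitrogen, not through that group's alkoxy oxygen.

Start with the drawing. C6 carries the methoxy group and the carbonyl oxygen O9, and it is bonded to N1, which bears a formal minus charge. N1 is bonded to N3, which bears a formal plus charge and a triple bond to C8. C8 carries the cyclopropyl ring. The one new bond is C8-O9, and it closes the ring. The product holds a five-membered ring. To draw it, C6-O9 drops to a single bond, N1-C6 rises to a double bond, and the triple bond C8-N3 becomes a double bond.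

What has to be known next? How long is the new contact at the saddle point, and how far have the neighbouring bonds moved? The optimised structure has a C8-O9 distance of 2.22 Å at the transition state, set against a C8-O9 distance of 1.38 Å at the product end of the path. The charges are IAO charges and the bond orders are of Wiberg's kind, in the IAO basis, at B3LYP-D3(BJ)/def2-SVP. In those terms the structure holds a C8-O9 bond order of 0.23 at the transition state, beside a C6-O9 bond order of 1.55. The bonds to nitrogen show an N1-C6 bond order of 1.21 and a C8-N3 bond order of 2.18.

How far has the new bond come? C8-O9 has made 19% of its change in bond order.

Does charge shift on the two atoms that meet? The calculation pairs C8 with a charge of 0.09 e at the reactant end of the path with C8 with a charge of 0.19 e at the transition state. The oxygen partner has O9 with a charge of -0.50 e at the reactant end of the path, beside O9 with a charge of -0.49 e at the transition state.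

Where does all this place the saddle point on the path? The saddle point is early, and the path has a single stage.

How high is the climb? What follows is free energy (harmonic, 1 M) at ωB97M-V/def2-TZVP on geometries from B3LYP-D3(BJ)/def2-SVP in the gas phase, with each barrier counted from the reactant at its lowest located minimum, wherever nothing else is named. The step faces a barrier that comes to 9.4 kcal/mol above the reactant at its lowest located minimum, in free energy (harmonic, 1 M) at ωB97M-V/def2-TZVP//B3LYP-D3(BJ)/def2-SVP in the gas phase.

And where does it end? The ring closure finishes with a -25.6 kcal/mol reaction energy between the reactant and the product, each at its lowest located minimum, in free energy (harmonic, 1 M) at ωB97M-V/def2-TZVP//B3LYP-D3(BJ)/def2-SVP in the gas phase.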